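The forecaster thought the pairing of these two molecules awkward in its polarity. Let us draw them side by side on the board and then follow that thought: partner A is `[H]/N=C\[CH2:7][OH:3]`, which bears O3, H7, C7 and H3, and partner B is `[CH2:2]=[N:8]C`, which bears C2 and N8. Partner A carries a hydroxyl group on C7, and C7 is bonded to the imine carbon of its chain. Partner B is an imine with a methyl group on N8 and a methylene end at C2. Two hydrogens have to travel. H7 leaves C7 for N8, and H3 leaves O3 for C2. So C2-H3 and N8-H7 form, while H3-O3 and H7-C7 break. C7-O3 rises to a double bond, and C2-N8 drops to a single bond. The reacting atoms make a ring of six atoms at the transition state.

Now back to that first thought. The forecaster reasoned that H7 should behave like a hydride and would still be delivered to an electron-rich nitrogen. It expected the acidic H3 to go to the electrophilic imine carbon. Each half of the transfer should then run against the natural charges of partner B. The forecaster concluded that the cyclic transition state could draw no profit from charge separation. It expected a barrier clearly above that of the opposite pairing. The forecaster judged the step roughly balanced in energy. With such a balance the transition state should sit near the middle of the path. Both hydrogens should be roughly shared between the atoms they leave and the atoms they reach. It reasoned that H3-O3 should be the shorter of the two distances because that bond would be stiffer. It expected N8-H7 to be the longer one because N8 would be reaching for a hydrogen still partly held by C7.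

Let us turn to the calculation and take the energies in turn. The level is ωB97M-V/def2-TZVP//B3LYP-D3(BJ)/def2-SVP in the gas phase and the energies are given in electronic energy, unless something else is named; a barrier is counted from the complex of the two partners. What does the step cost from end to end? Here we have a reaction energy in electronic energy between the minima at the two ends of the path at ωB97M-V/def2-TZVP//B3LYP-D3(BJ)/def2-SVP in the gas phase that comes to -0.2 kcal/mol. How high is the saddle point? Two heights go on the board. One is a 30.9 kcal/mol barrier in electronic energy above the separated molecules at B3LYP-D3(BJ)/def2-SVP in the gas phase. The other is a 50.3 kcal/mol barrier in electronic energy above the complex of the two partners at ωB97M-V/def2-TZVP//B3LYP-D3(BJ)/def2-SVP in the gas phase. The blind forecast of 42.0 kcal/mol for the barrier in electronic energy above the complex of the two partners at ωB97M-V/def2-TZVP//B3LYP-D3(BJ)/def2-SVP in the gas phase was 8.3 kcal/mol too low.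

What do the partners spend on the way up? The electronic distortion energy of partner B at B3LYP-D3(BJ)/def2-SVP in the gas phase, 9.2 kcal/mol, is smaller than that of partner A, 45.3 kcal/mol. Set against that is an electronic interaction energy of -23.7 kcal/mol between the two distorted partners at the transition state at B3LYP-D3(BJ)/def2-SVP in the gas phase. The saddle point itself has a single imaginary frequency of 1061i cm-1. We can ask how that motion is shared out: H7-C7 makes up 46% of the stretching of the four forming and breaking bonds in the imaginary mode, and N8-H7 makes up 25% of the stretching of the four forming and breaking bonds in the imaginary mode.

Now the distances. We write two on the board, an N8-H7 distance of 1.02 Å at the product end of the path and an N8-H7 distance of 1.17 Å at the transition state. The forecast of 1.35 Å for N8-H7 was 0.18 Å too long. Beside them go an H3-O3 distance of 0.98 Å at the reactant end of the path and an H3-O3 distance of 1.08 Å at the transition state. The forecast of 1.25 Å for H3-O3 was 0.17 Å too long. The remaining two distances in the ring are a C2-H3 distance of 1.57 Å and an H7-C7 distance of 1.51 Å.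

What about the electrons, and how far has each bond come? By bond order is meant the Wiberg bond order in the IAO basis, by charge the IAO charge, at B3LYP-D3(BJ)/def2-SVP. Partner A has given up 0.06 e of charge at the transition state, and partner B has taken up 0.06 e of charge at the transition state. At the carbon that receives H3 we note C2 with a charge of -0.09 e at the reactant end of the path and C2 with a charge of -0.25 e at the transition state. For the travelling hydrogen on C7 we note H7 with a charge of 0.11 e at the reactant end of the path and H7 with a charge of 0.21 e at the transition state. H7 grows more positive, so by this measure the guess that it would behave like a hydride does not hold. Let us go round the ring bond by bond. H7-C7 stands at 68% of its change in bond order, and N8-H7 stands at 66% of its change in bond order. C2-H3 stands at 27% of its change in bond order, and H3-O3 stands at 17% of its change in bond order. On average the four forming and breaking bonds stand at 44% of their change in bond order. On the look of the saddle point, the blind forecast that the transition state would be central holds: the transition state is central.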